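What sits at the reacting atoms? In the sulfide `COC[S:1]C`, sulfur S1 bears two carbon groups: a methyl group and a methoxymethyl group, whose methylene carbon lies between S1 and an ether oxygen. In the peracid `Fc1cc(F)cc([C:9](=[O:3])[O:4][OH:5])c1`, carbon C9 bears the double-bonded O3, the single-bonded O4 and a benzene ring. O4 is joined to O5, and O5 carries H5. The ring holds two fluorine atoms, each meta to the ring carbon that bears C9.

What is drawn as the change? The step as drawn runs `COC[S:1]C.Fc1cc(F)cc([C:9](=[O:3])[O:4][OH:5])c1>>COC[S@:1](C)=[O:5].Fc1cc(F)cc([C:9]([OH:3])=[O:4])c1`. The step drawn here, read from left to right, is an oxidation of a sulfide or thiophene at sulfur by a peracid.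

Which bonds change at sulfur and along the peroxy chain? The new bond at sulfur is S1-O5, and its oxygen is O5, the terminal oxygen of the chain. O5-O4 breaks, which parts O5 from the peracid. O5-H5 breaks as well, which leaves O5 bonded to S1 alone.

What happens at the carbonyl end of the peracid? The new bond H5-O3 forms on the oxygen that is double-bonded to C9 in the reactant. O4-C9 rises to a double bond. C9-O3 drops to a single bond.

What is new in the products? In `COC[S@:1](C)=[O:5]`, S1 now bears O5 beside its methyl and methoxymethyl groups, and it is drawn with a defined configuration. In `[O:4]=[C:9]([OH:3])c1cc(F)cc(F)c1`, C9 now bears the double-bonded O4 and the hydroxyl oxygen O3, with the former H5 on it, which makes a carboxylic acid group.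

The geometries come from B3LYP-D3(BJ)/def2-SVP; the barriers, electronic energies in the gas phase, count from the separated molecules. From B3LYP-D3(BJ)/def2-SVP to ωB97M-V/def2-TZVP this step's barrier goes from 3.3 kcal/mol to 14.7 kcal/mol: by +11.4 kcal/mol. In its class, 56 steps computed alike, the same change comes to +10.6 kcal/mol in the median and to between +9.7 kcal/mol and +12.2 kcal/mol in eight of ten: this step lies inside that span. What to allow for on a next step of this class computed alike: 1.6 kcal/mol around the barrier at B3LYP-D3(BJ)/def2-SVP with the class's median added, as in eight of ten or more of these steps. On this step itself 3.3 kcal/mol with the median added gives 13.9 kcal/mol, 0.8 kcal/mol from the 14.7 kcal/mol at ωB97M-V/def2-TZVP: within that allowance.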